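As drawn, `Clc1cccc([C:2]2=[CH:8][C@@H:9]3O[C@H:4]2[CH:6]=[CH:7]3)c1` carries its one substituent, a chlorophenyl group, on the alkene carbon C2. C2 is doubly bonded to C8, which bears a hydrogen, and singly bonded to the bridgehead C4. C8 is joined to the second bridgehead, C9. An oxygen atom bridges C4 and C9, and a second alkene, made of C6 and C7 and free of substituents, links the same two bridgeheads, with C6 on C4 and C7 on C9.

Two fragmentations lead away from this cage, and each breaks two carbon-carbon bonds at the bridgeheads. On path 2, C9-C8 and C4-C2 break. The arylated two-carbon unit leaves as `[CH:8]#[C:2]c1cccc(Cl)c1`, and the oxygen with C4, C6, C7 and C9 makes up the furan `[cH:6]1[cH:7][cH:9]o[cH:4]1`. On path 1, C9-C7 and C4-C6 break. The unsubstituted two-carbon unit leaves as acetylene, `C#C`, and the oxygen with C2, C4, C8 and C9 makes up the arylfuran `Clc1cccc(-c2ccoc2)c1`.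

The forecaster reasoned that on path 2 the stretching C4-C2 bond would build up partial radical or allylic character at C2, and that the aryl ring would delocalize it directly. It argued that the same ring would also conjugate with the nascent triple bond. The forecaster judged that on path 1 the aryl group would sit too remote from the breaking bonds to help them. The forecaster expected that path 2 would have the lower barrier.

What follows is electronic energy at ωB97M-V/def2-TZVP on geometries from B3LYP-D3(BJ)/def2-SVP in the gas phase wherever nothing else is named, with each barrier counted from the reactant at its lowest located minimum. The blind forecast that path 2 would have the lower barrier does not hold: the barrier in electronic energy above the reactant at its lowest located minimum at ωB97M-V/def2-TZVP//B3LYP-D3(BJ)/def2-SVP in the gas phase on path 2, 41.7 kcal/mol, and that on path 1, 41.7 kcal/mol, are about the same.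

The next question is how the two transition states are built. Bond orders are Wiberg bond orders in the IAO basis, at B3LYP-D3(BJ)/def2-SVP. Take the two bonds to the aryl-bearing unit: C9-C8 has covered 47% of the way to its product bond order at the transition state of path 2, and C4-C2 has covered 70% of the way to its product bond order. Read side by side, at the transition state of path 2, C9-C8 is less advanced than C4-C2. On the other path the two breaking bonds run to the unsubstituted unit: C9-C7 has covered 63% of the way to its product bond order at the transition state of path 1, and C4-C6 has covered 57% of the way to its product bond order.

The two saddle points can now be placed on one scale: the barrier in electronic energy above the reactant at its lowest located minimum at ωB97M-V/def2-TZVP//B3LYP-D3(BJ)/def2-SVP in the gas phase of path 1 and that of path 2 lie 0.0 kcal/mol apart, which counts as about the same. Path 1 and path 2 lie too close to name a winner.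

What distinguishes the two structures can be taken one question at a time. How far have the breaking bonds come on each path? The mean share of their change in bond order that the two breaking bonds have made at the transition state of path 2, 59%, and that at the transition state of path 1, 60%, are about the same. Where along the reaction coordinate do the saddle points stand? The transition state is central in both paths. How evenly do the two breaking bonds move within each structure? The synchronicity at the transition state of path 1, 0.95, is larger than that at the transition state of path 2, 0.81.

The product sets differ in composition, a bare furan with an arylalkyne on the one side and an arylfuran with acetylene on the other. For these separated pairs, the reaction energy in electronic energy between the separate, relaxed molecules of the two sides at ωB97M-V/def2-TZVP//B3LYP-D3(BJ)/def2-SVP in the gas phase on path 2, 14.4 kcal/mol, is lower than that on path 1, 16.3 kcal/mol. A second pair of barriers comes from the level of the geometries: the barrier in electronic energy above the reactant at its lowest located minimum at B3LYP-D3(BJ)/def2-SVP in the gas phase on path 1, 37.0 kcal/mol, is higher than that on path 2, 35.2 kcal/mol.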